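What changes in this cyclobutenone when its ring opens, and what margin should I keep on a further step of the same class?

Let us begin with the groups in the drawing, `N#C[C@@H:2]1[C:9](=O)[CH:5]=[C:4]1c1ccoc1>>N#C/[CH:2]=[C:4](\c1ccoc1)[CH:5]=[C:9]=O`: a cyano group and a hydrogen sit on C2, a furan ring sits on C4, and the carbonyl oxygen sits on C9, which lies between C2 and C5. The step drawn here, read from left to right, is an electrocyclic ring opening of a cyclobutenone to a vinylketene.

The reactant is a ring closed by C2, C9, C5 and C4, with its carbon-carbon double bond drawn between C5 and C4, and with C2 drawn as a stereocentre. The product is an open chain that runs from the cyano group through C2, C4 and C5 to C9 and ends at the oxygen. The bond C9-C2 breaks, and no pair of atoms is newly bonded. C4-C2 rises to a double bond, C9-C5 rises to a double bond, and C5-C4 drops to a single bond. C9 is now the ketene carbon, with one double bond to C5 and one to oxygen. The new double bond between C2 and C4 carries the cyano group and the furan ring, drawn on the same side of it.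

Reaction energies are differences between the minima at the two ends of the path; the comparison is of electronic energies in the gas phase; both levels are run on one set of geometries, from B3LYP-D3(BJ)/def2-SVP. This step's reaction energy reads -4.0 kcal/mol at M06-2X/def2-TZVP and -1.7 kcal/mol at ωB97M-V/def2-TZVP; the shift is +2.3 kcal/mol. In this class, with 127 steps counted, the median shift is +2.6 kcal/mol, with eight of ten between +2.1 kcal/mol and +3.4 kcal/mol; this step, one of those counted, lies inside that span. Given a further step of the class, add 2.6 kcal/mol to its reaction energy at M06-2X/def2-TZVP to estimate the one at ωB97M-V/def2-TZVP, usually to within 0.8 kcal/mol (how far that span reaches from its median); it is the shift's spread that the margin measures: how near either level comes to the true value is another matter. On this step: -4.0 kcal/mol plus 2.6 kcal/mol gives -1.4 kcal/mol, against -1.7 kcal/mol at ωB97M-V/def2-TZVP, 0.3 kcal/mol away, inside the margin.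

How often such an estimate holds was counted on some computed cases of the class; for further cases it may hold less often.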